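`C[C@]1(C=O)C[C@:7]2(C)[N:3]=[CH:2][C@H:8]1[N:9]=[N:5]2>>C[C@]1(C=O)C[C:7](C)=[N:3][CH:2]=[CH:8]1.[N:9]#[N:5]`

`COC(=O)[C@@:7]12C[C@](C)(C=O)[C@@H:8]([CH:2]=[N:3]1)[N:9]=[N:5]2>>COC(=O)[C:7]1=[N:3][CH:2]=[CH:8][C@@](C)(C=O)C1.[N:9]#[N:5]`

Each of the two reactions drawn here, read from left to right, is a retro-Diels-Alder loss of dinitrogen from the bridged adduct of an azine and an alkene or allene.

The methyl member and the methoxycarbonyl member share one cage and break it the same way. In each, the starting molecule is bicyclic, with C7 and C8 as its two bridgehead carbons and three bridges of two atoms each running between them. One bridge is the nitrogen-nitrogen double bond, with N5 on C7 and N9 on C8. The second is the carbon-nitrogen double bond, with N3 on C7 and C2 on C8. The third is a methylene group on C7 followed by a ring carbon on C8, and that ring carbon carries a methyl group and an aldehyde group, both untouched by the reaction.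

Two bonds break, C7-N5 and N9-C8, and N5 and N9 leave as dinitrogen, with N5-N9 rising to a triple bond. In the ring that remains, C7-N3 rises to a double bond, C2-N3 drops to a single bond and C8-C2 rises to a double bond. The products of each reaction are dinitrogen and a six-membered ring holding one nitrogen, N3.

One group differs. The methyl member has a methyl group on C7, and the methoxycarbonyl member has a methoxycarbonyl group there, its carbonyl carbon bonded straight to C7. The changed group therefore sits directly on a reacting atom, and in the ring product it stands next to N3.

The barriers are given in electronic energy, in the gas phase; the geometries come from B3LYP-D3(BJ)/def2-SVP for both levels; for either member a barrier is the height above the reactant at its lowest located minimum; no lower barrier is named where the two lie within 1.0 kcal/mol.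

For the methyl member the barrier at B3LYP/def2-SVP is 6.5 kcal/mol, for the methoxycarbonyl member it is 5.5 kcal/mol; at 1.0 kcal/mol apart the two are too close to call.

The methyl member's barrier stands at 6.9 kcal/mol and the methoxycarbonyl member's at 5.8 kcal/mol at B3LYP-D3(BJ)/def2-SVP; between the two lies a gap of 1.1 kcal/mol, the methoxycarbonyl member being the lower.

The change from B3LYP/def2-SVP to B3LYP-D3(BJ)/def2-SVP moves the methyl member's barrier by +0.4 kcal/mol and the methoxycarbonyl member's by +0.3 kcal/mol; the methoxycarbonyl member's barrier less the methyl member's makes a gap of -1.0 kcal/mol before the change and of -1.1 kcal/mol after, a move of 0.1 kcal/mol.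

With 416 pairs of 385 reactions of this class counted, by size, the median move is 0.3 kcal/mol for a barrier and 0.1 kcal/mol for a gap, and eight gaps of ten move by 0.3 kcal/mol or less; of the 70 pairs whose gap is called at B3LYP/def2-SVP, the order at B3LYP-D3(BJ)/def2-SVP is the same in 51, the reverse in none and too close to call in 19; this pair is among those counted.

When a further pair of the class is taken up, what the gap is at B3LYP/def2-SVP serves as the estimate at B3LYP-D3(BJ)/def2-SVP, and eight of ten stay within 0.3 kcal/mol of that; the barriers themselves move at least twice as far: 0.3 kcal/mol in the median against 0.1 kcal/mol; these numbers leave aside how near either level comes to the truth.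

This pair's gap moves by 0.1 kcal/mol, within the allowance of 0.3 kcal/mol; the order of the two is too close to call at B3LYP/def2-SVP and called at B3LYP-D3(BJ)/def2-SVP, with the methoxycarbonyl member the lower.

How often such an estimate holds was counted on some computed cases of the class; for further cases it may hold less often.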